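Start with what sits on the reacting atoms. The azide `Cc1ccc([N:2]=[N+:9]=[N-:1])cc1` carries its para-tolyl ring on N2, with N9 in the middle of the chain and N1 bare at the far end. The other partner, `C[C:3]1=[CH:6]C1`, is a three-membered ring whose double bond joins C3, which bears a methyl group, and C6, which bears only a hydrogen. In the product `Cc1ccc([N:2]2[N:9]=[N:1][C@H:6]3C[C@:3]32C)cc1` the N2-C3 bond forms and the N1-C6 bond forms, so a five-membered ring of three nitrogens and two carbons is fused onto the small carbon ring. C3-C6 drops to a single bond, and so does N2-N9.

What would one make of this without a computer? The forecaster reasoned that the small ring's double bond stores energy that should be released as its carbons become saturated. It therefore expected a reaction that gives off more energy than an open-chain alkene would. The forecaster argued that the same stored energy should ease the way to the transition state. The forecaster judged the azide to be an ordinary dipole, with a tolyl group that would polarize the nitrogen chain only weakly. It thought the methyl group on C3 would add something to the climb and take something from the energy released.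

Now a convention is needed: unless something else is named, an energy here is an electronic energy at ωB97M-V/def2-TZVP on geometries from B3LYP-D3(BJ)/def2-SVP in the gas phase, and a barrier is counted from the separated molecules. For this saddle point, where the reacting atoms close a ring of five, the calculation finds a barrier in electronic energy above the separated molecules at ωB97M-V/def2-TZVP//B3LYP-D3(BJ)/def2-SVP in the gas phase that comes to 15.1 kcal/mol. On that height, the blind forecast of 12.0 kcal/mol for the barrier in electronic energy above the separated molecules at ωB97M-V/def2-TZVP//B3LYP-D3(BJ)/def2-SVP in the gas phase was 3.1 kcal/mol too low. Across the whole step comes a reaction energy of -54.1 kcal/mol in electronic energy between the separate, relaxed molecules of the two sides at ωB97M-V/def2-TZVP//B3LYP-D3(BJ)/def2-SVP in the gas phase. The blind forecast of -52.0 kcal/mol for the reaction energy in electronic energy between the separate, relaxed molecules of the two sides at ωB97M-V/def2-TZVP//B3LYP-D3(BJ)/def2-SVP in the gas phase was 2.1 kcal/mol too high.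

The same saddle point can be quoted from another starting point. The two partners form a complex on their way in, and counting from there leaves a barrier in electronic energy above the complex of the two partners at ωB97M-V/def2-TZVP//B3LYP-D3(BJ)/def2-SVP in the gas phase that comes to 20.3 kcal/mol. At the level of the geometries themselves, counted from the complex of the two partners the barrier in electronic energy at B3LYP-D3(BJ)/def2-SVP in the gas phase is 6.6 kcal/mol higher than counted from the separated molecules. Keep basis-set superposition in mind: with a double-zeta basis, partners that sit close use each other's basis functions, so the complex and the saddle point both come out a few kcal/mol too low relative to the separated molecules.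

The starting point is one choice, the level of theory another. With every geometry kept as it is, on the geometries optimised at B3LYP-D3(BJ)/def2-SVP, the saddle point's and those of the minima on both sides, the barrier in electronic energy above the separated molecules in the gas phase comes to 9.4 kcal/mol at B3LYP-D3(BJ)/def2-SVP, 12.6 kcal/mol at B3LYP-D3(BJ)/def2-TZVP, 12.5 kcal/mol at PBE0-D3(BJ)/def2-TZVP, 13.4 kcal/mol at ωB97X-D/def2-SVP and 15.1 kcal/mol at ωB97M-V/def2-TZVP. Each of three other levels can be set against the geometry's own. With the basis changed, set against B3LYP-D3(BJ)/def2-SVP, B3LYP-D3(BJ)/def2-TZVP//B3LYP-D3(BJ)/def2-SVP raises the barrier, counted from the separated molecules, by 3.2 kcal/mol, both in electronic energy in the gas phase. For a second functional, set against B3LYP-D3(BJ)/def2-SVP, PBE0-D3(BJ)/def2-TZVP//B3LYP-D3(BJ)/def2-SVP raises the barrier, counted from the separated molecules, by 3.1 kcal/mol, both in electronic energy in the gas phase. And for a third, set against B3LYP-D3(BJ)/def2-SVP, ωB97X-D/def2-SVP//B3LYP-D3(BJ)/def2-SVP raises the barrier, counted from the separated molecules, by 4.1 kcal/mol, both in electronic energy in the gas phase.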